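What bonds have to be made and broken in `C[C:2]#[N+:5][O-:8].COC[C:9]#[N:6]>>COC[c:9]1[o:8][n:5][c:2](C)[n:6]1`, and what are the molecules on each side? As drawn, from left to right, this step is a 1,3-dipolar cycloaddition of a nitrile oxide to a nitrile. Two bonds have to be made, C2-N6 and O8-C9, and the drawing shows none broken outright. C2-N5 and N6-C9, each drawn triple on the left, are drawn double on the right. The nitrile oxide is a chain of C2, N5 and O8, with a methyl group on C2, a formal positive charge on N5 and a formal negative charge on O8. In the nitrile, C9 carries a methoxymethyl group, whose methylene carbon is joined to C9. The product is one neutral molecule with a five-membered ring of one oxygen, two nitrogens and two carbons. In that ring, O8 is bonded to N5 and C9, and N6 lies between C2 and C9.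

A reaction energy is the difference between the separate, relaxed molecules of the two sides; the energies are electronic, in the gas phase; both levels are run on one set of geometries, from B3LYP-D3(BJ)/def2-SVP. This step's reaction energy reads -51.4 kcal/mol at B3LYP/def2-SVP and -55.6 kcal/mol at B3LYP-D3(BJ)/def2-SVP; that is a shift of -4.2 kcal/mol. In this class, with 66 steps counted, the shift has a median of -4.4 kcal/mol, eight of ten from -5.0 kcal/mol to -3.7 kcal/mol; this step is among those counted and lies inside that span. For a further step of this class, its reaction energy at B3LYP/def2-SVP less 4.4 kcal/mol stands for the one at B3LYP-D3(BJ)/def2-SVP, with a margin of 0.7 kcal/mol, that span's farthest reach from its median; the margin is on the shift between the two levels alone, not on how accurate either level is. For this step the rule yields -51.4 kcal/mol less 4.4 kcal/mol, that is -55.8 kcal/mol, against -55.6 kcal/mol at B3LYP-D3(BJ)/def2-SVP, 0.2 kcal/mol away, inside the margin.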